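Take the step `n1ccc(cc1)-c1ccc(Nc2ncc(c(n2)O)[C@@]([O-:3])([NH+:5]2CCCC2)OCC(F)(F)F)cc1.[nH:9]1[c:2](cccc1)=[O:6]>>[N:5]1([C@](OCC(F)(F)F)([OH:3])c2cnc(Nc3ccc(-c4ccncc4)cc3)nc2O)CCCC1.[n:9]1cccc[c:2]1[OH:6]`.

The forecaster thought that an alkoxide and an ammonium on one carbon would be very unstable in the gas phase. It reasoned that neutralising this charge separation should release a lot of energy, even after paying the cost of tautomerising the pyridone.

What do the structures require? In the substrate, the carbon bearing O3 also bears N5 of a five-membered ring, the trifluoroethoxy group and a six-membered ring with two ring nitrogens. O3 carries the negative charge, and N5 carries the positive charge and H5. In the pyridone, N9 bears H9 and O6 is double-bonded to C2.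

The change drawn is a proton relay by way of 2-pyridone which converts a zwitterionic tetrahedral adduct into the neutral form.

O3-H9 and H5-O6 form, N5-H5 and N9-H9 break, and O6-C2 becomes single.

How high should the barrier be? The forecaster expected the pyridone to be held tightly in a cyclic arrangement in the reactant minimum. It reasoned that little reorganisation would then be needed. Entropy should change little between that arrangement and the transition state, since both would be held in the same cycle. The forecaster concluded that the free energy barrier would be low.

Where should the two protons stand at the transition state? The forecaster judged the alkoxide to be the stronger driver. H9 should therefore be largely on O3, with O3-H9 close to a stretched hydroxyl bond. The forecaster pictured anionic character on N9 and O6 in the pyridone ring, and it reasoned that this character would pull H5 from N5. H5 should stay nearer to N5, which would leave H5-O6 long.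

The barrier comes first. Gas-phase free energy (1 atm, 298 K, low modes treated after Grimme) is meant, counted from the minimum on the reactant side; in that minimum the molecules lie together as one complex. Both energies and geometries were obtained with OrbMol v2, which is a neural network potential. The calculation gives the step a 1.1 kcal/mol barrier. The blind forecast of 3.0 kcal/mol for the barrier was 1.9 kcal/mol too high. For the step as a whole, the computed figure is a reaction energy of -1.4 kcal/mol from one end of the path to the other, with the products together as one complex. At this level, and counted from complex to complex, the step releases less energy than the forecaster expected. The barrier counts from one conformer and arrangement of the partners, and a lower one is not ruled out.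

The transfer of H9 is the next question. The pyridone brings N9-H9 at 1.05 Å in the path's first minimum, against N9-H9 at 1.34 Å in the transition structure. On the receiving oxygen, the optimised structure has O3-H9 of length 1.16 Å at the transition state. The forecast of 1.15 Å for O3-H9 came out 0.01 Å too short. The neutral adduct carries O3-H9 measuring 1.00 Å at the path's end. GFN2-xTB provided the bond orders, of Wiberg's kind. Around H9 the computation shows a bond order of 0.50 for O3-H9 at the transition state and a bond order of 0.37 for N9-H9.

Now the proton H5. The substrate brings N5-H5 at 1.05 Å at the start of the path, against N5-H5 at 1.13 Å at the transition state. N5-H5 in the transition structure, 1.13 Å, is shorter than N9-H9, 1.34 Å. Here H5 shows a bond order of 0.25 for H5-O6 in the transition structure and a bond order of 0.63 for N5-H5. The link between O6 and C2 shows a bond order of 1.37 for O6-C2. The second product has H5-O6 of length 1.00 Å at the product end of the path. Against that stands H5-O6 at 1.41 Å at the transition state. The forecast of 1.40 Å for H5-O6 was 0.01 Å too short. The potential was fitted to ωB97M-V/def2-TZVPD. A fit to DFT on related steps lowered the energy of the saddle point by three tenths of a kcal/mol.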